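`C[C:7](Cl)=[C:9]=O.CCC(C)=[C:6]=[O:4]`

Chlorine and a methyl group sit on C7, the end carbon of the chlorine-bearing ketene, and right next to C7 stands C9, the middle carbon, which carries the oxygen of that ketene. The other ketene has an ethyl and a methyl group on its end carbon, and next to that end carbon stands C6, its middle carbon, double-bonded to O4. Each molecule is a row of two carbons and one oxygen joined by two double bonds, and neither has a hydrogen on its end carbon. As drawn, the reaction is `C[C:7](Cl)=[C:9]=O.CCC(C)=[C:6]=[O:4]>>CC/C(C)=[C:6]1\[C@:7](C)(Cl)[C:9](=O)[O:4]1`.

Now read the right-hand side with a pencil. The product `CC/C(C)=[C:6]1/[O:4][C:9](=O)[C@@:7]1(C)Cl` holds a four-membered ring of three carbons and one oxygen, a lactone. Going round it, O4 is bonded to C6, C6 to C7, C7 to C9 and C9 to O4. The chlorine-bearing ketene supplies the ring atoms C7 and C9, and the other ketene supplies C6 and O4. The oxygen on C9 stays outside the ring as a carbonyl oxygen, and the carbon with the ethyl and methyl groups stays double-bonded to C6, outside the ring as well. C7 ends up with four different groups on it: methyl, chlorine, C6 and C9. Each ketene gives up one of its two double bonds to make this ring, a carbon-carbon one in the chlorine-bearing ketene and a carbon-oxygen one in the other.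

How high is the pass from the pair of ketenes to that ring?

Each number in a solvent rests on single points at the gas-phase geometries, in electronic energy at B3LYP-D3(BJ)/def2-SVP, and is set against the gas phase; the barrier is counted from the complex of the two partners; up to 0.5 kcal/mol counts as about the same. For the step as drawn, the calculation gives a barrier of 24.5 kcal/mol in the gas phase. With the conductor-like model, acetonitrile lowers the barrier by 0.9 kcal/mol; toluene lowers it by 0.5 kcal/mol: the second counts as about the same as in the gas phase. C7 keeps its chlorine and its methyl group across the step. With SMD, acetonitrile lowers the barrier by 0.7 kcal/mol; toluene lowers it by 0.3 kcal/mol: the second counts as about the same as in the gas phase. The conductor-like model and SMD lie within 0.5 kcal/mol of each other in the barrier, for each solvent. By charge is meant the IAO charge. The labelled atoms are C6 and C9, the middle carbons of the two ketenes, C7, the carbon with chlorine and methyl, and O4, the oxygen of the ethyl-bearing ketene; at them C7-C6 forms, C9-O4 forms, C7-C9 drops to a single bond and C6-O4 drops to a single bond. At the transition state the labelled atoms bear about as much charge, signs aside, as at the reactant end of the path. Of every 100 steps computed alike whose labelled atoms bear about as much charge, signs aside, at the transition state, acetonitrile in the conductor-like model lowers the barrier in 54, leaves it about the same in 33 and raises it in 13: this step is one of the 54 with the lower barrier; in SMD acetonitrile lowers this step's barrier.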